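`c12cc(ccc2O[C@@H](C[C:2]2CCOCC2)CN1S(=O)(=O)c1cccc(C(F)(F)F)c1)-c1c(F)ccc(c1)F.COC(=O)[CH:8]=[CH2:1]`

What does it cost to join C2 to C1 in the step drawn as `c12cc(ccc2O[C@@H](C[C:2]2CCOCC2)CN1S(=O)(=O)c1cccc(C(F)(F)F)c1)-c1c(F)ccc(c1)F.COC(=O)[CH:8]=[CH2:1]>>O=S(N1c2cc(ccc2O[C@H](C1)C[C:2]1([CH2:1][CH:8]C(OC)=O)CCOCC1)-c1cc(F)ccc1F)(c1cccc(C(F)(F)F)c1)=O`? The step is an attack of a carbon radical on an alkene bearing an acceptor group. Which groups sit on the reacting atoms? In the substrate, C2 is a member of a six-membered ring that holds one oxygen atom. It has three carbon neighbours, two ring methylene carbons and the methylene carbon of the side chain, and it carries no hydrogen. In the methyl acrylate, C1 is the methylene end of the alkene, and C8, the other alkene carbon, bears the ester group. One bond forms, C2-C1, and no bond breaks as drawn. C1-C8 becomes a single bond. In the product, C2 has four carbon neighbours, and the unpaired electron is drawn on C8, next to the ester group.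

How far apart are C2 and C1 in the transition structure, and what has happened to the alkene bond there? The optimised structure has C2-C1 of length 2.33 Å at the transition state beside a C1-C8 separation of 1.35 Å at the saddle point. The reactant side shows C1-C8 at 1.33 Å at the reactant end. The product side has a C2-C1 length of 1.56 Å at the path's product end and a C1-C8 distance of 1.48 Å at the product end of the path.

How large is the barrier, and where does the step finish? A neural network potential named OrbMol v2 supplied both energies and geometries. In what comes next, gas-phase electronic energy is meant, counted from the complex of the two partners. The calculation finds a barrier of 1.6 kcal/mol. The step as a whole comes with a reaction energy of -26.1 kcal/mol from start to end of the path. Only one starting arrangement and conformer of the partners was followed. The potential was built to copy ωB97M-V with def2-TZVPD.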